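What bonds have to change in `CC(=O)[C:3]#[N+:9][O-:6].COC(=O)[CH:1]=[CH2:8]>>COC(=O)[C@@H:1]1[O:6][N:9]=[C:3](C(C)=O)[CH2:8]1`, and how high is the barrier to get there?

Let us take the bonds one at a time. Two new bonds have to be made, C3-C8 and O6-C1, and no bond breaks outright. Two others lose order as drawn: C3-N9 goes from a triple to a double bond, and C8-C1 drops to a single bond.

Now look at each partner. The nitrile oxide `CC(=O)[C:3]#[N+:9][O-:6]` offers a chain of three atoms, C3, N9 and O6, with a formal plus on N9 and a formal minus on O6. C3 also carries the acetyl group, and that group stays on C3 throughout. The second partner, `COC(=O)[CH:1]=[CH2:8]`, offers the two atoms of its double bond. C1 carries the methyl ester group and one hydrogen, and C8 is the methylene end.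

So the chain has two ends, C3 and O6, and the double bond has two ends, C8 and C1. As drawn, C3 pairs with the methylene end C8, and O6 pairs with C1, the carbon with the ester group.

Follow the atoms round the product, `COC(=O)[C@H:1]1[CH2:8][C:3](C(C)=O)=[N:9][O:6]1`: C1, O6, N9, C3, C8 and back to C1, a five-membered ring. The formal charges are gone: N9 is neutral, joined to O6 by a single bond and to C3 by a double bond. C1 holds the ester group and its hydrogen, and C3 holds the acetyl group.

C3-C8 and O6-C1 form in the same step. At the saddle point the reacting atoms C1, O6, N9, C3 and C8 form a ring of five atoms.

No structure was relaxed in a solvent: each number there rests on single points at the gas-phase geometries and is set against the gas phase; energies are electronic, at B3LYP-D3(BJ)/def2-SVP, the barrier counted from the complex of the two partners; 0.5 kcal/mol or less counts as about the same.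

The calculation finds a barrier of 12.7 kcal/mol in the gas phase.

Acetonitrile lowers the barrier by 2.4 kcal/mol in the conductor-like model and lowers it by 3.1 kcal/mol in SMD.

Toluene lowers the barrier by 1.3 kcal/mol in the conductor-like model and lowers it by 1.7 kcal/mol in SMD.

In the conductor-like model the barrier comes out 1.1 kcal/mol lower in acetonitrile than in toluene.

Charges are IAO charges.

The labelled atoms are C3, the carbon with the acetyl group, N9 and O6 of the same partner, and C1 and C8, the two carbons of the double bond in the ester partner; at them C3-C8 and O6-C1 form, C3-N9 goes from a triple to a double bond as drawn, and C8-C1 drops to a single bond.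

The labelled atoms bear 0.17 e less charge, whatever its sign, at the transition state than at the reactant end of the path.

In every 100 steps computed alike whose labelled atoms bear over 0.10 e less charge, signs aside, at the transition state, acetonitrile in the conductor-like model lowers the barrier in 31, raises it in 33 and leaves it about the same in 36: this step belongs to the 31 with the lower barrier; in SMD acetonitrile lowers this step's barrier.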